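If you swap the aryl group on this fused ring system four ways, how high is the barrier each time, and what else moves along with it?

Begin with the 3,5-difluorophenyl member, `Fc1cc(F)cc(-c2ccc3[c:9]([C:8](=[O:10])[O-:5])[n:7][o:2][c:1]3c2)c1>>[O:10]=[C:8]=[O:5].Fc1cc(F)cc(-c2ccc([C:9]#[N:7])[c:1]([O-:2])c2)c1`. Read the left side first. You have a benzene ring fused to a five-membered ring that holds a nitrogen and an oxygen side by side. A carboxylate stands on the carbon of that five-membered ring next to the nitrogen. Now read the right side. Two bonds break, C8-C9 and N7-O2, and the drawing shows them going in the same step. Carbon dioxide, `[O:10]=[C:8]=[O:5]`, departs with C8, O5 and O10. What stays behind is `[N:7]#[C:9]c1ccc(-c2cc(F)cc(F)c2)c[c:1]1[O-:2]`, where C9 and N7 make up a cyano group and O2 is an oxide on C1. The formal negative charge stands on O5 on the left and on O2 on the right.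

All four members share this step, and their reacting atoms carry the same labels. So what differs? Only the aryl group. It hangs on the benzene carbon para to the fusion carbon that bears C9, and meta to C1. You can see that it is bonded to none of the reacting atoms.

Now sort the members by what they carry on that aryl ring. The 3,5-difluorophenyl member has a fluorine at both meta positions. The 3-nitrophenyl member, `O=C([O-])c1noc2cc(-c3cccc([N+](=O)[O-])c3)ccc12`, has a nitro group at one meta position. Those two form a group, with their substituents meta to the link between the rings. The 4-fluorophenyl member, `O=C([O-])c1noc2cc(-c3ccc(F)cc3)ccc12`, has its fluorine para to the link. The 2-pyridyl member, `O=C([O-])c1noc2cc(-c3ccccn3)ccc12`, stands apart, with a nitrogen in the ring itself, right next to the link carbon.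

So how high is the climb? Here the level is ωB97M-V/def2-TZVP//B3LYP-D3(BJ)/ma-def2-SVP (with p functions on hydrogen) in a conductor-like polarizable continuum model of acetonitrile, energies are told in electronic energy and a barrier is measured from the minimum at the reactant end of the path, save where something else is named; the geometries were optimised in that medium too. For these four structures the answer comes in rising order of the barrier in electronic energy above the minimum at the reactant end of the path at ωB97M-V/def2-TZVP//B3LYP-D3(BJ)/ma-def2-SVP (with p functions on hydrogen) in a conductor-like polarizable continuum model of acetonitrile: the 3-nitrophenyl member, 27.9 kcal/mol, and the 3,5-difluorophenyl member, 28.0 kcal/mol, and the 4-fluorophenyl member, 28.2 kcal/mol, and the 2-pyridyl member, 28.4 kcal/mol, about the same. The spread comes to a range of 0.5 kcal/mol between the lowest and the highest value of the barrier in electronic energy above the minimum at the reactant end of the path at ωB97M-V/def2-TZVP//B3LYP-D3(BJ)/ma-def2-SVP (with p functions on hydrogen) in a conductor-like polarizable continuum model of acetonitrile in the series.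

Now take the other quantities one at a time. How does the reaction energy run from member to member? Across the series it runs in rising order of the reaction energy in electronic energy between the minima at the two ends of the path at ωB97M-V/def2-TZVP//B3LYP-D3(BJ)/ma-def2-SVP (with p functions on hydrogen) in a conductor-like polarizable continuum model of acetonitrile: the 3-nitrophenyl member, -25.2 kcal/mol, and the 3,5-difluorophenyl member, -25.1 kcal/mol, and the 4-fluorophenyl member, -24.7 kcal/mol, and the 2-pyridyl member, -24.6 kcal/mol, about the same.

Next, look at the transition state itself. Charges are IAO charges and bond orders are Wiberg bond orders in the IAO basis, at B3LYP-D3(BJ)/ma-def2-SVP (with p functions on hydrogen). Where on the path does it stand? The transition state is central in all four members.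

How far have C8-C9 and N7-O2 come by then? For the first pair of members, the two breaking bonds have made 56% of their change in bond order on average at the transition state of the 3,5-difluorophenyl member, and the two breaking bonds have made 56% of their change in bond order on average at the transition state of the 3-nitrophenyl member. For the other pair, the two breaking bonds have made 56% of their change in bond order on average at the transition state of the 2-pyridyl member, and the two breaking bonds have made 56% of their change in bond order on average at the transition state of the 4-fluorophenyl member.

Which of the two bonds has come further? N7-O2 is further along than C8-C9 at the transition state of the 3,5-difluorophenyl member, and N7-O2 is further along than C8-C9 at the transition state of the 3-nitrophenyl member. Turn to the remaining pair: at the transition state of the 2-pyridyl member, N7-O2 is further along than C8-C9, and at the transition state of the 4-fluorophenyl member, N7-O2 is further along than C8-C9.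

What about the length of that bond? The optimised structures have N7-O2 measuring 2.12 Å at the transition state of the 3,5-difluorophenyl member and N7-O2 measuring 2.12 Å at the transition state of the 3-nitrophenyl member. The remaining pair have N7-O2 measuring 2.12 Å at the transition state of the 2-pyridyl member and N7-O2 measuring 2.13 Å at the transition state of the 4-fluorophenyl member.

Does the charge on the nitrogen shift from member to member? The calculation puts N7 with a charge of -0.21 e at the transition state of the 3,5-difluorophenyl member and N7 with a charge of -0.21 e at the transition state of the 3-nitrophenyl member. Beside those stand N7 with a charge of -0.22 e at the transition state of the 2-pyridyl member and N7 with a charge of -0.22 e at the transition state of the 4-fluorophenyl member.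

Finally, how evenly do the two bonds change? You find a synchronicity of 0.81 at the transition state of the 3,5-difluorophenyl member and a synchronicity of 0.81 at the transition state of the 3-nitrophenyl member. The last pair come with a synchronicity of 0.81 at the transition state of the 2-pyridyl member and a synchronicity of 0.81 at the transition state of the 4-fluorophenyl member.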